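Let us put the step on the board: `C[C:7]1=[C:1]([C:4](=O)[OH:6])C1>>C[C:7]12C[C:1]1([OH:6])[C:4]2=O`.

The forecaster pictured one small carbon ring rearranging into a costlier one in a single move. Before we follow that thought, let us read the drawing slowly. On the left stands a three-membered carbon ring that holds a double bond, C1=C7 in the labels. C7 bears a methyl group. C1 bears the carboxylic acid group, whose carbon is C4 and whose hydroxyl oxygen is O6. The third ring atom is a methylene carbon. On the right stand two three-membered rings that share one bond, and a hydroxyl group now sits on a ring carbon. Reading atom by atom, C4-C7 forms and C1-O6 forms. C4-O6 breaks, and C1-C7 drops to a single bond. C4 keeps its carbonyl oxygen throughout. At the transition state the reacting atoms C1, C4, O6 and C7 form a ring of four atoms.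

Now back to the forecaster's reasoning. The forecaster reasoned that moving a hydroxyl group across a double bond while a ring closes would be awkward. It reasoned that four centres would force poor overlap of the orbitals. The forecaster argued that the cage on the right should store more energy than the ring on the left. It expected an uphill step, and it expected a transition state that would resemble the product. The forecaster concluded that the transition state would be late, with the cage largely formed. C1-O6 and C4-C7 should already be close to finished, with C4-O6 largely broken. The forecaster guessed a length for each of these two forming bonds, and it guessed a barrier that would reflect both the uphill cost and the difficulty of the four-centre shift.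

With that on the board, we can turn to the calculation, and we begin with the energy. What follows is electronic energy at ωB97M-V/def2-TZVP on geometries from B3LYP-D3(BJ)/def2-SVP in the gas phase wherever nothing else is named, with each barrier counted from the minimum at the reactant end of the path. For the step as a whole we write down a reaction energy in electronic energy between the minima at the two ends of the path at ωB97M-V/def2-TZVP//B3LYP-D3(BJ)/def2-SVP in the gas phase that comes to 11.2 kcal/mol.

How high is the climb to the saddle point? Keeping the structures of the saddle point and of the minima on both sides as B3LYP-D3(BJ)/def2-SVP gave them, the barrier in electronic energy above the minimum at the reactant end of the path in the gas phase is 81.3 kcal/mol at B3LYP-D3(BJ)/def2-SVP, 85.8 kcal/mol at M06-2X/def2-TZVP and 83.9 kcal/mol at ωB97M-V/def2-TZVP. The blind forecast of 62.0 kcal/mol for the barrier in electronic energy above the minimum at the reactant end of the path at ωB97M-V/def2-TZVP//B3LYP-D3(BJ)/def2-SVP in the gas phase was 21.9 kcal/mol too low.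

Let us now draw the geometry, one bond at a time, beginning with the new carbon-carbon bond. The optimised structures give a C4-C7 distance of 1.44 Å at the product end of the path and a C4-C7 distance of 2.60 Å at the transition state. The forecast of 2.00 Å for C4-C7 was 0.60 Å too short.

The new carbon-oxygen bond comes next, and here the computed path has a C1-O6 distance of 1.34 Å at the product end of the path and a C1-O6 distance of 1.73 Å at the transition state. The forecast of 1.85 Å for C1-O6 was 0.12 Å too long, which counts as a hit.

That leaves the third bond in play, the old link between the acid carbon and its hydroxyl oxygen. We find a C4-O6 distance of 1.35 Å at the reactant end of the path and a C4-O6 distance of 2.05 Å at the transition state. Setting the two carbon-oxygen contacts side by side, C4-O6 at the transition state, 2.05 Å, is longer than C1-O6, 1.73 Å.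

Lengths alone are hard to compare across different bonds, so we bring in a second measure. One convention goes on the board: charges are IAO charges and bond orders are Wiberg bond orders in the IAO basis, at B3LYP-D3(BJ)/def2-SVP. The three bonds in play show a C4-C7 bond order of 0.10 at the transition state, a C1-O6 bond order of 0.49 and a C4-O6 bond order of 0.26. The old double bond of the ring shows a C1-C7 bond order of 1.27.

What do the atoms themselves carry? For the migrating oxygen we set O6 with a charge of -0.47 e at the reactant end of the path beside O6 with a charge of -0.61 e at the transition state. For the methyl-bearing ring carbon we set C7 with a charge of 0.08 e at the reactant end of the path beside C7 with a charge of -0.15 e at the transition state.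

How far has each bond come? C4-C7 stands at 7% of its change in bond order, and C1-O6 stands at 43% of its change in bond order. C4-O6 stands at 80% of its change in bond order. Ranking the three on the board, C4-O6 is further along than C1-O6 at the transition state, and C1-O6 is further along than C4-C7 at the transition state. Following the reaction coordinate, along the path C1-O6 changes before C4-C7, and along the path C4-O6 changes before C4-C7. Along the path the bonds change in one stage. The three forming and breaking bonds have made 43% of their change in bond order on average at the transition state. The blind forecast that the transition state would be late does not hold: this is a central transition state.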